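The structure under discussion is `CC1(C)[C@@H]2C[C@H]1c1nc(N)[c:1]([C:3]#N)[c:7](-[c:9]3[cH:8]ccc[c:10]3[O:5]C)[c:2]1[CH2:6]2`, and its start and end are drawn alike. Walking from the far end, one meets first a carbon bearing two methyl groups, a member of a four-membered ring that also holds two methine bridgeheads and a methylene. The same bridgeheads belong to a six-membered carbocycle, in which a second methylene, the one carrying H6, links a bridgehead to the aromatic carbon C2. That carbocycle shares an edge with a pyridine ring. From the fusion carbon beside the ring nitrogen, the path runs through that nitrogen, a carbon with an amino group and then C1, and reaches C7. There a single bond, C9-C7, joins the pyridine to a benzene ring, and this bond is the moving part. A neural network potential named OrbMol v2 yielded the energies and structures. The motion concerns the rings on either side of that bond. The step is a biaryl-type turn through the plane. Next to the axis, C10 bears a methoxy group, C8 bears a hydrogen, C1 bears a cyano group and C2 belongs to a fused ring. Going through the plane brings C10 past C2 and C8 past C1.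

The drawing leaves several questions open. How far do the rings turn against each other? At what distance do the atoms meet along each edge? Does the bond C9-C7 stretch during the turn, and does the angle at C9 open? What does the passage cost in energy, and do the ends come out level?

The rings come first. At the transition state the twist of one ring against the other comes to 1°; it is about 70° before the turn and about 70° after the turn. The torsion C10-C9-C7-C1 measures 180° at the transition state. The contacts mark the edges. Where C10 passes C2, O5···H6 closes to 2.09 Å in the transition state. On the edge where C8 faces C1, the closest contact at the transition state is H8···C3 at 1.94 Å. The hinge itself responds in its own coordinates. C9-C7 is 1.49 Å before the turn, 1.53 Å in the transition structure and 1.49 Å after the turn. The angle C10-C9-C7 goes from 120° before the turn to 129° at the saddle point and to 120° after the turn. The potential was fitted to ωB97M-V/def2-TZVPD. With the shape settled, the energies follow. Gas-phase electronic energy is meant, measured from the first minimum. The turn requires a climb of 30.4 kcal/mol to the saddle point. The barrier comes from one starting conformer. End minus start comes to 0.5 kcal/mol, and the two count as level. Only this passage was computed, not the one that brings C10 past C1.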